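`COc1cccc([N:8]=[N+:3]=[N-:5])c1.O=C[CH:4]=[CH2:9]`

Let us start with the ring on the board: N8, N3, N5, C4 and C9, five atoms, three of them from one molecule and two from the other. Here is the step as drawn, with those labels on it: `COc1cccc([N:8]=[N+:3]=[N-:5])c1.O=C[CH:4]=[CH2:9]>>COc1cccc([N:8]2[N:3]=[N:5][C@@H:4](C=O)[CH2:9]2)c1`. The step drawn here, read from left to right, is a 1,3-dipolar cycloaddition of an azide to an alkene.

On the left we have the azide chain N8, N3, N5, with a formal plus charge on N3 and a formal minus charge on N5. N8 carries a benzene ring, and a methoxy group stands meta to N8 on that ring. The other molecule is an aldehyde: C9 is a methylene end, doubly bonded to C4, and C4 carries the formyl group. Now we read the right-hand side. N8-C9 forms and N5-C4 forms, so two bonds form and the ring closes. C9-C4 drops to a single bond, and N8-N3 drops to a single bond. In the product N3 and N5 stand joined by a double bond, the formal charges are gone, and C4 is a stereocentre bearing the formyl group.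

We write two conventions in the corner of the board. Unless the sentence names something else, read every energy as electronic energy at B3LYP-D3(BJ)/def2-SVP in the gas phase and every barrier as measured from the complex of the two partners. Bond orders are Wiberg bond orders in the IAO basis.

Let us put our eyes on the pairs N8 and C9, N5 and C4: at 4% of the stretch of the path in which the bonds change, the electronic energy at B3LYP-D3(BJ)/def2-SVP in the gas phase is 7.5 kcal/mol above the complex of the two partners, with N8-C9 at 2.47 Å (bond order 0.08), N5-C4 at 2.74 Å (0.04).

Where does the transition state lie? The transition state lies at 46% of the stretch of the path in which the bonds change. The path has a single stage.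

How high is it? The calculation gives a 16.2 kcal/mol barrier at B3LYP-D3(BJ)/def2-SVP in the gas phase, in electronic energy, above the complex of the two partners. Right beside it we write a 19.8 kcal/mol barrier at ωB97M-V/def2-TZVP//B3LYP-D3(BJ)/def2-SVP in the gas phase, in electronic energy, above the complex of the two partners.

At the transition state the five reacting atoms form the ring we began with, and the non-reacting carbonyl group on C4 is s-cis, with its oxygen on the same side of its bond to C4 as the double bond C9-C4. Is this transition state early or late? At the transition state the two forming bonds stand, on average, at 36% of their change in bond order; under 40% counts as early and over 60% as late, so it is early; the per cent of the stretch measures something else, the place on the way.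

Then we look again at N8-C9 and N5-C4: at 76% of the stretch of the path in which the bonds change, the electronic energy at B3LYP-D3(BJ)/def2-SVP in the gas phase is 3.3 kcal/mol above the complex of the two partners, with N8-C9 at 1.66 Å (bond order 0.81), N5-C4 at 1.94 Å (0.66).

From the point at 76% of that stretch the energy has 22.9 kcal/mol yet to fall to the minimum at the product end of the path. The whole step comes out with a reaction energy of -19.6 kcal/mol at B3LYP-D3(BJ)/def2-SVP in the gas phase, in electronic energy, between the minima at the two ends of the path.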